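Which bonds change in this step, and how high is its barrier in two kinds of calculation?

Let us begin with the groups on the reacting atoms, as the drawing of the step gives them: `C=[C:1]([N:2]=[C:7]=O)[CH:4](C)O>>C=[C:1]=[N:2][C:7](=O)[CH:4](C)O`. Steps of two public data sets, computed anew, with the same pattern of forming, breaking and order-changing bonds between the same elements make up its class.

The reactant is an isocyanate built on an alkene. C1 bears a double bond to a methylene end, a single bond to N2 and a single bond to C4. N2 carries the isocyanate chain onward: it is doubly bonded to C7, and C7 is doubly bonded to an oxygen atom. C4 is a secondary carbon. It holds one hydrogen, a methyl group and a hydroxyl group, and its fourth bond goes to C1. C7 bears no carbon at all in the reactant: its partners are nitrogen and oxygen.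

Now read across the arrow. C4 changes its partner: C4-C1 breaks and C4-C7 forms, while the methyl group, the hydroxyl group and the hydrogen stay on C4. This is a shift of the whole hydroxyethyl group from C1 to C7, across N2. Two further bonds answer to that shift. C1-N2 rises to a double bond. N2-C7 drops to a single bond. The carbon-oxygen double bond at C7 and the double bond from C1 to the methylene end are drawn the same on both sides. At the saddle point the reacting atoms C1, N2, C7 and C4 form a ring of four atoms.

The product is a ketenimine carrying an acyl group: C1 now stands between two double bonds, one to the methylene end and one to N2, and C7 is now a carbonyl carbon bearing N2, the oxygen and C4.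

The geometries come from B3LYP-D3(BJ)/def2-SVP; the barriers, electronic energies in the gas phase, count from the minimum at the reactant end of the path. From M06-2X/def2-TZVP to ωB97M-V/def2-TZVP this step's barrier goes from 94.3 kcal/mol to 93.9 kcal/mol: by -0.4 kcal/mol. For that change the class's median is +0.7 kcal/mol over 135 steps computed alike; eight of ten lie between -1.7 kcal/mol and +2.5 kcal/mol; this step lies inside that span. For a next step of this class computed alike: add the class's median to the barrier at M06-2X/def2-TZVP and allow for 2.4 kcal/mol: in eight of ten or more of these steps the sum lay that near the barrier at ωB97M-V/def2-TZVP. For this step the sum is 95.0 kcal/mol and the barrier at ωB97M-V/def2-TZVP 93.9 kcal/mol: 1.1 kcal/mol apart, within the allowance; without the median added the miss is 0.4 kcal/mol; this step is itself among the 135 steps counted.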